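`O=C(C(F)(F)F)[C:9]1=[CH:8][CH2:5][CH2:2]1>>O=C(C(F)(F)F)[C:9]([CH:8]=[CH2:5])=[CH2:2]`

`NC(=O)[C:9]1=[CH:8][CH2:5][CH2:2]1>>NC(=O)[C:9]([CH:8]=[CH2:5])=[CH2:2]`

Read from left to right, both reactions drawn here are of one class: each is an electrocyclic ring opening of a cyclobutene.

One thing differs between the two starting materials: the group on C9. The trifluoroacetyl member has a ketone carbonyl there, capped by a trifluoromethyl group. The carbamoyl member has a carbonyl capped by an amino group, which makes it a primary amide. The rest of the drawing is shared. Both molecules are cyclobutenes, with a four-membered carbocycle. The ring carbons are C9, C8, C5 and C2: C8 and C9 are joined by the ring double bond, C5 and C2 are methylene carbons bonded to each other, C5 is attached to C8, and C2 is attached to C9.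

In both members the ring opens at C5-C2, which breaks. No bond forms between atoms that were apart. C8-C9 drops to a single bond, and C5-C8 and C9-C2 each rise to a double bond. The changed group sits on C9, a ring atom whose bonds to C8 and C2 both change, and C9 is directly bonded to C2, one end of the broken bond. The carbonyl of the group stays as drawn.

Each product is an open-chain diene with methylene ends at C2 and C5. The trifluoroacetyl member gives a dienyl ketone and the carbamoyl member a dienyl amide, each with its group on the inner carbon C9.

The two barriers have one kind of zero: the reactant at its lowest located minimum; electronic energy and the level B3LYP-D3(BJ)/def2-SVP hold for every barrier here; no structure is optimised anew in the solvent model: the geometries are the gas-phase ones; two barriers that lie 1.0 kcal/mol or less apart count as too close to call. In the gas phase the calculation gives 34.1 kcal/mol for the trifluoroacetyl member and 34.7 kcal/mol for the carbamoyl member: the two lie 0.6 kcal/mol apart, too close to call. The trifluoroacetyl member's barrier stands at 33.6 kcal/mol and the carbamoyl member's at 34.8 kcal/mol in a conductor-like polarizable continuum model of acetonitrile; between the two lies a gap of 1.2 kcal/mol, the trifluoroacetyl member being the lower. From the gas phase to the conductor-like model of acetonitrile the trifluoroacetyl member's barrier moves by -0.5 kcal/mol and the carbamoyl member's by +0.1 kcal/mol; the gap, the carbamoyl member's barrier less the trifluoroacetyl member's, goes from +0.6 kcal/mol to +1.2 kcal/mol: a move of 0.6 kcal/mol. Across 177 counted pairs of 120 reactions in this class, a single barrier moves by a median of 0.2 kcal/mol, the gap of a pair by a median of 0.2 kcal/mol, signs left aside; eight of ten gaps keep within 0.4 kcal/mol; where the gap is called in the gas phase, in 110 pairs, the order holds in the conductor-like model of acetonitrile in 108, turns in none and is too close to call in 2; this pair is one of those counted. With a further pair of the class in view, the gap in the gas phase carries over to the conductor-like model of acetonitrile as it is, within 0.4 kcal/mol in eight cases of ten; a single barrier moves no further here than a gap: 0.2 kcal/mol in the median against 0.2 kcal/mol; these numbers leave aside how near the continuum model comes to the truth. This pair's gap moves by 0.6 kcal/mol, beyond the 0.4 kcal/mol that eight of ten keep; and an order that cannot be called in the gas phase is called in the conductor-like model of acetonitrile: the lower barrier is the trifluoroacetyl member's.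

How often such an estimate holds was counted on some computed cases of the class; for further cases it may hold less often.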